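The forecaster could see the two drawn structures, the bonds that change and the setting of the calculation; it could see no length, no bond order and no energy. The reactant `[H]/[N:9]=[C:3]1/[CH:4]=[C:2](C)O[C:7]1=C` is a five-membered ring that holds one oxygen atom. C7 carries a methylene group outside the ring, C3 carries the imine nitrogen N9, and C2 carries a methyl group. In the product `C=[C:7]1O[C:2]1(C)[CH:4]=[C:3]=[NH:9]` a three-membered ring is drawn from C7, the oxygen atom and C2, and a chain made of C4, C3 and N9 hangs from C2. Between the two drawings C7-C2 forms and C7-C3 breaks. C2-C4 drops to a single bond, and C3-C4 rises to a double bond.

From these drawings the forecaster reasoned that the product should lie above the reactant in energy. It reasoned that a small ring with a methylene group on it is created, that the conjugation of the five-membered ring is given up, and that the cumulated chain and the saturated C2 would pay little of this back. For a step of this kind it expected a transition state that resembles the product, a late one. The new C7-C2 contact should therefore be fairly short there, and the old C7-C3 contact should be stretched. On the barrier, the forecaster thought that the methyl group on C2 would help a little. It also thought that the ring oxygen would keep C7 near C2. The forecaster judged that these effects would soften the barrier without removing it, because it pictured a cramped arrangement of the reacting atoms with poor orbital overlap.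

The RGD1 data set reports no path followed from this saddle point at a DFT level; it assigned the saddle point to this reaction with a trained classifier. The saddle point and the energies are the set's: electronic energies at B3LYP-D3/TZVP in the gas phase, each side as the set optimised it. Ours, at B3LYP-D3(BJ)/def2-SVP on the set's geometries, are the bond orders (Wiberg, IAO basis) and the IAO charges.

At the saddle point the reacting atoms form a ring of four atoms. For the forming bond the optimised structure has C7-C2 measuring 1.73 Å at the transition state; the forecast of 1.92 Å for C7-C2 is 0.19 Å longer than the calculated value. The breaking bond appears with C7-C3 measuring 2.04 Å, and here the forecast of 2.20 Å for C7-C3 is 0.16 Å longer than the calculated value. The bond orders of the same structure include a C7-C2 bond order of 0.56 and a C7-C3 bond order of 0.38. Expressed as shares of each bond's change, C7-C2 has made 58% of its change in bond order, and C7-C3 has made 63% of its change in bond order. For the pair, the two forming and breaking bonds have made 60% of their change in bond order on average. As to where the saddle point stands between the two sides, the blind forecast that the transition state would be late holds: the transition state is late.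

The energies come next. The step has a 43.8 kcal/mol reaction energy. For the back reaction the data set gives a 47.0 kcal/mol reverse barrier above the product. In the forward direction the calculation finds a barrier above the reactant that comes to 90.8 kcal/mol; the blind forecast of 52.0 kcal/mol for the barrier lies 38.8 kcal/mol under the calculated value.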